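Start with what sits on the reacting atoms. In `C=C[C:8]#[N+:1][O-:3]` the carbon C8 carries a vinyl group and is joined to N1 by a triple bond as drawn; N1 bears the positive formal charge and O3 the negative one. In `COC(=O)[C:5](CO)=[CH2:6]` the alkene carbon C5 carries both a methyl ester group and a hydroxymethyl group, while C6 is a plain methylene end with nothing but hydrogens on it.

The product `C=C[C:8]1=[N:1][O:3][C@@:5](CO)(C(=O)OC)[CH2:6]1` tells which ends meet. C8-C6 forms and O3-C5 forms, so the oxygen ends up on the carbon that holds the ester and the hydroxymethyl group, and that carbon becomes a stereocentre with four different neighbours. C6-C5 drops to a single bond, and the triple bond drawn between C8 and N1 is drawn as a double bond in the product. The vinyl group, the ester and the hydroxyl group are carried through untouched.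

At the saddle point the reacting atoms form a ring of five atoms, and the ester carbonyl group is s-cis to the reacting C6-C5 double bond.

How high is the climb to that saddle point, and how does the figure differ from one level of theory to another? A word on bookkeeping comes before any energy: barriers are counted from the separated molecules; unless something else is named they are given in electronic energy, in the gas phase, at B3LYP-D3(BJ)/def2-SVP. That is also the level at which the saddle point and the minima on both sides were optimised; every other level is a single point on those structures.

At the geometry's own level the climb comes out as a barrier in electronic energy above the separated molecules at B3LYP-D3(BJ)/def2-SVP in the gas phase that comes to 4.1 kcal/mol, and the ring closure comes with a reaction energy of -44.5 kcal/mol in electronic energy between the separate, relaxed molecules of the two sides at B3LYP-D3(BJ)/def2-SVP in the gas phase.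

What does the second basis set give? The calculation finds a barrier in electronic energy above the separated molecules at B3LYP-D3(BJ)/def2-TZVP//B3LYP-D3(BJ)/def2-SVP in the gas phase that comes to 7.8 kcal/mol. As for the shift, going from B3LYP-D3(BJ)/def2-SVP to B3LYP-D3(BJ)/def2-TZVP//B3LYP-D3(BJ)/def2-SVP, in electronic energy in the gas phase, raises the barrier, counted from the separated molecules, by 3.7 kcal/mol. The step then has a reaction energy of -39.5 kcal/mol in electronic energy between the separate, relaxed molecules of the two sides at B3LYP-D3(BJ)/def2-TZVP//B3LYP-D3(BJ)/def2-SVP in the gas phase.

Next in line is a barrier in electronic energy above the separated molecules at M06-2X/6-311+G(d,p)//B3LYP-D3(BJ)/def2-SVP in the gas phase that comes to 9.8 kcal/mol. Here going from B3LYP-D3(BJ)/def2-SVP to M06-2X/6-311+G(d,p)//B3LYP-D3(BJ)/def2-SVP, in electronic energy in the gas phase, raises the barrier, counted from the separated molecules, by 5.7 kcal/mol. Alongside it stands a reaction energy of -49.8 kcal/mol in electronic energy between the separate, relaxed molecules of the two sides at M06-2X/6-311+G(d,p)//B3LYP-D3(BJ)/def2-SVP in the gas phase.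

The remaining level yields a barrier in electronic energy above the separated molecules at ωB97X-D/def2-SVP//B3LYP-D3(BJ)/def2-SVP in the gas phase that comes to 8.1 kcal/mol. It goes with a reaction energy of -51.0 kcal/mol in electronic energy between the separate, relaxed molecules of the two sides at ωB97X-D/def2-SVP//B3LYP-D3(BJ)/def2-SVP in the gas phase. Against the geometry's own level, going from B3LYP-D3(BJ)/def2-SVP to ωB97X-D/def2-SVP//B3LYP-D3(BJ)/def2-SVP, in electronic energy in the gas phase, raises the barrier, counted from the separated molecules, by 4.0 kcal/mol.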